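`CC(C)(C)O[CH2:3]/[CH:1]=[CH:7]\[CH:2]=[CH:11]/[CH:9]=[CH2:6]>>CC(C)(C)O/[CH:3]=[CH:1]/[CH:7]=[CH:2]\[CH:11]=[CH:9]/[CH3:6]`

`Fc1ccc([CH2:3]/[CH:1]=[CH:7]\[CH:2]=[CH:11]/[CH:9]=[CH2:6])cc1>>Fc1ccc(/[CH:3]=[CH:1]/[CH:7]=[CH:2]\[CH:11]=[CH:9]/[CH3:6])cc1`

Read from left to right, both reactions drawn here are of one class: each is a [1,7]-sigmatropic hydrogen shift.

What stays the same in both reactions is the carbon chain and the work done on it. The tert-butoxy member and the 4-fluorophenyl member each have an open chain of seven carbons, running C3, C1, C7, C2, C11, C9, C6. In each starting molecule, C3 is a saturated carbon carrying the hydrogen H3, and the other six carbons hold three double bonds in a row: C1-C7, C2-C11 and C9-C6, with C6 as a methylene end. In both reactions, H3-C3 breaks and H3-C6 forms. C3-C1, C7-C2 and C11-C9 each rise to a double bond. C1-C7, C2-C11 and C9-C6 each drop to a single bond. The one group that is changed sits on C3, the atom that gives up H3. In the tert-butoxy member, C3 is bonded to an oxygen that carries a tert-butyl group. In the 4-fluorophenyl member, C3 is bonded directly to a benzene ring with a fluorine para to that link. Each product is again a chain of seven carbons with three double bonds in a row, now running from C3 to C9. C3 keeps its group and is now a double-bonded carbon, and C6 is a methyl end that holds the former H3.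

The numbers compared are electronic energies at B3LYP-D3(BJ)/def2-SVP; the geometries come from the gas phase for both media; a barrier means, for both members, the height above the reactant at its lowest located minimum; a gap is called only where it is larger than 1.0 kcal/mol.

In the gas phase one finds a barrier of 16.8 kcal/mol for the tert-butoxy member and of 18.2 kcal/mol for the 4-fluorophenyl member: the tert-butoxy member has the lower barrier, by 1.4 kcal/mol.

In a conductor-like polarizable continuum model of acetonitrile the calculation gives 17.5 kcal/mol for the tert-butoxy member and 18.9 kcal/mol for the 4-fluorophenyl member; the gap is 1.4 kcal/mol, and the lower barrier is the tert-butoxy member's.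

The change from the gas phase to the conductor-like model of acetonitrile moves the tert-butoxy member's barrier by +0.7 kcal/mol and the 4-fluorophenyl member's by +0.7 kcal/mol; the gap, the 4-fluorophenyl member's barrier less the tert-butoxy member's, stays at +1.4 kcal/mol: unchanged to the tenth.

Taking the counted pairs of the class together, 164 pairs of 66 reactions, a barrier's move has a median size of 0.5 kcal/mol, a gap's move one of 0.1 kcal/mol, and eight of ten gaps move by no more than 0.5 kcal/mol; where the gap is called in the gas phase, in 102 pairs, the order holds in the conductor-like model of acetonitrile in 95, turns in none and is too close to call in 7; this pair is one of those counted.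

Where a further pair of the class comes in, take the gap in the gas phase as the estimate of the gap in the conductor-like model of acetonitrile, usually to within 0.5 kcal/mol; a barrier by itself moves by 0.5 kcal/mol in the median, at least twice as far as a gap (0.1 kcal/mol); these numbers leave aside how near the continuum model comes to the truth.

This pair's own move of the gap, 0.0 kcal/mol, lies within the 0.5 kcal/mol that covers eight cases of ten; the tert-butoxy member has the lower barrier in the gas phase and in the conductor-like model of acetonitrile alike: the order holds.

How often such an estimate holds was counted on some computed cases of the class; for further cases it may hold less often.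

With the geometries unchanged, a better level, ωB97M-V/def2-TZVP, gives gas-phase barriers of 23.6 kcal/mol for the tert-butoxy member and 25.2 kcal/mol for the 4-fluorophenyl member.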